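The reaction as drawn, `CC/[CH:6]=[CH:1]/[CH:3]=[O:5].CO/[CH:9]=[CH:2]/C>>CC[C@H:6]1[CH:1]=[CH:3][O:5][C@H:9](OC)[C@H:2]1C`, has an ethyl group on C6, at one end of the conjugated chain C6, C1, C3, O5, and the carbonyl oxygen O5 at the other end. Its partner carries a methyl group on C2 and a methoxy group on C9. C6-C2 forms and O5-C9 forms. C1-C3 rises to a double bond, C6-C1 drops to a single bond, C3-O5 drops to a single bond and C2-C9 drops to a single bond. The product contains a ring of six atoms: C6, C1, C3, O5, C9 and C2. The transition state is endo, and its reacting atoms form a ring of six atoms. The step drawn here, read from left to right, is a hetero-Diels-Alder reaction of a heterodiene with an alkene. The group on the alkene carbon without the donor sits under the heterodiene's two inner atoms, and the donor group on the alkene points away from them.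

How high is the barrier of this step, and what becomes of that number when the kind of energy changes or the zero of the count moves? Unless something else is named, barriers are counted from the separated molecules and given in electronic energy, in the gas phase, at ωB97M-V/def2-TZVP//B3LYP-D3(BJ)/def2-SVP. On this convention the step has a 19.0 kcal/mol barrier at ωB97M-V/def2-TZVP//B3LYP-D3(BJ)/def2-SVP in the gas phase, in electronic energy, above the separated molecules. Zero-point energy comes next, with a 20.5 kcal/mol barrier at ωB97M-V/def2-TZVP//B3LYP-D3(BJ)/def2-SVP in the gas phase, in electronic energy with zero-point energy, above the separated molecules. Enthalpy brings a 19.9 kcal/mol barrier at ωB97M-V/def2-TZVP//B3LYP-D3(BJ)/def2-SVP in the gas phase, in enthalpy, above the separated molecules. The calculation then arrives at free energy, with a 33.5 kcal/mol barrier at ωB97M-V/def2-TZVP//B3LYP-D3(BJ)/def2-SVP in the gas phase, in free energy (harmonic, 1 atm), above the separated molecules. The treatment of the low modes gives a 34.0 kcal/mol barrier at ωB97M-V/def2-TZVP//B3LYP-D3(BJ)/def2-SVP in the gas phase, in free energy (low modes after Grimme, 1 atm), above the separated molecules. The standard state of a free energy names the reference for each species: a fixed pressure for a gas, a fixed concentration for a dissolved species. With concentration as the reference, the step has a 31.6 kcal/mol barrier at ωB97M-V/def2-TZVP//B3LYP-D3(BJ)/def2-SVP in the gas phase, in free energy (harmonic, 1 M), above the separated molecules. The same reference, applied with the low-mode treatment, gives a 32.1 kcal/mol barrier at ωB97M-V/def2-TZVP//B3LYP-D3(BJ)/def2-SVP in the gas phase, in free energy (low modes after Grimme, 1 M), above the separated molecules.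

From where is the climb counted? The two partners can also start as a complex, the minimum at the reactant end of the path. From this minimum the step has a 20.9 kcal/mol barrier at ωB97M-V/def2-TZVP//B3LYP-D3(BJ)/def2-SVP in the gas phase, in electronic energy, above the complex of the two partners. Its free-energy counterpart is a 27.5 kcal/mol barrier at ωB97M-V/def2-TZVP//B3LYP-D3(BJ)/def2-SVP in the gas phase, in free energy (harmonic, 1 atm), above the complex of the two partners. How far apart do the two zeros lie? Counted from the complex of the two partners the barrier in electronic energy at B3LYP-D3(BJ)/def2-SVP in the gas phase is 4.5 kcal/mol higher than counted from the separated molecules. The depth of the complex is no sharp number here: in a double-zeta basis close partners borrow each other's basis functions, and that lowers both the complex and the transition state by a few kcal/mol against the separated molecules.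

Where does the step lead? The step has a reaction energy of -30.0 kcal/mol at ωB97M-V/def2-TZVP//B3LYP-D3(BJ)/def2-SVP in the gas phase, in electronic energy, between the minima at the two ends of the path. The path has a reaction energy of -25.8 kcal/mol at B3LYP-D3(BJ)/def2-SVP in the gas phase, in electronic energy, between the minima at the two ends of the path.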